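A: Start with `CSc1n(C)c(=O)[c:3](C#N)[c:1](-[c:4]2[c:2]([OH:5])c(O)cc[cH:7]2)[n:6]1`, molecule A. A six-membered ring holding two nitrogens carries a methylthio group, a methyl group on nitrogen and a carbonyl group, and the single bond C4-C1 joins it to a benzene ring with two hydroxy groups on neighbouring carbons.

B: Beside it I put `CCOc1ccccc1-c1c[c:14](F)[c:8](-[c:9]2[c:10]([C:12]#N)c(N[C@H](C)C(=O)O)c3cc(F)ccc3[n:13]2)[cH:15]c1`, molecule B. A quinoline unit, a pyridine ring fused to a benzene ring that holds a fluorine, is joined by the single bond C9-C8 to a central benzene ring, and that central ring bears an ethoxyphenyl group.

A: In each the step is a turn about the bond between two aromatic rings, through the flat form.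

B: Where do the numbers come from?

A: OrbMol v2 (a neural network potential) gave both energies and geometries. Now read the drawings at the axis, beginning with my molecule. Of the four atoms beside the axis of molecule A, C7 bears a hydrogen, C2 bears a hydroxy group, N6 is bare and C3 bears a cyano group.

B: Around C9-C8 of molecule B, C14 bears a fluorine, C15 bears a hydrogen, C10 bears a cyano group and N13 is bare. The nitrogen-ring sides of the two axes carry the same pair of neighbours, then, while the benzene sides part at one neighbour.

A: Which atoms meet as molecule A crosses?

B: At the transition state C2 of molecule A faces N6 and C7 faces C3. Where C2 of molecule A passes N6, the nearest approach is H5···N6 at 1.65 Å. At the saddle point the angle between the two ring planes of molecule A comes to 0°; it is about 30° in the first minimum and about 30° in the second minimum.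

A: And in molecule B?

B: In the flat form of molecule B C10 lines up with C15, and N13 with C14. On the edge where C10 of molecule B faces C15, the closest contact at the transition state is C12···H15 at 2.15 Å. The twist about C9-C8 of molecule B is about 55° in the first minimum, 3° at the transition state and about 55° in the second minimum.

A: One pattern runs through both crossings: the cyano edge meets the hydrogen edge, and the bare nitrogen meets the edge with the other group. What scale do the energies use?

B: The scale is gas-phase electronic energy, from the starting form. The calculation shows a 1.6 kcal/mol barrier for molecule A and a 6.9 kcal/mol barrier for molecule B.

A: Each barrier comes from one starting conformer only. End minus start of molecule A comes to 0.0 kcal/mol, and the two count as level. End minus start of molecule B is 0.7 kcal/mol, too little to call one the lower.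

B: How do the two crossings compare?

A: Molecule B has the higher barrier, 5.3 kcal/mol above that of molecule A. Look at the far ends of the drawings, though: molecule B has an amino acid chain on the carbon beside C10 and an ethoxyphenyl group, and molecule A has a methylthio group.

B: The molecules differ in more than the groups next to the axis. What stands behind the calculation?

A: The potential was fitted to ωB97M-V/def2-TZVPD. How many ways over the top were computed?

B: One saddle point was located in each molecule, and others may exist.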